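Take `NC(=O)[N@H+:1]([O-:3])[CH2:4]O>>NC(=O)[NH:1][O:3][CH2:4]O`: the bond to be made is C4-O3, and the bond to be broken is C4-N1. The steps of one class all share one pattern of changing bonds between the same elements; in this step a carbon-oxygen bond forms and a carbon-nitrogen bond breaks; the members are steps that start from one molecule, taken from a public data set and computed anew. Membership goes by the changing bonds and by which of them share an atom, not by what else the molecule bears; the largest member has 10 non-hydrogen atoms. What is the reactant, then? You have one molecule, `NC(=O)[N@H+:1]([O-:3])[CH2:4]O`, built round N1, and N1 holds four different partners: a hydrogen, the oxygen O3, the methylene carbon C4 and the carbonyl carbon of a carbamoyl group. N1 carries the positive formal charge, and O3, bonded to N1 alone, carries the negative one. Where do you find those two charges? On neighbouring atoms. And what does C4 bear beside N1? Two hydrogens and a hydroxyl group. C4 and O3 are both attached to N1, so the two atoms of the new bond are separated by N1 in the drawing. What is new in `NC(=O)[NH:1][O:3][CH2:4]O`? The new bond C4-O3 makes O3 a link between N1 and C4, and C4 now bears two oxygens, O3 and the hydroxyl oxygen. N1 now bears its hydrogen, the carbamoyl carbon and O3, and the molecule is drawn free of formal charges. Counted from the minimum at the reactant end of the path: electronic energies, gas phase, geometries from B3LYP-D3(BJ)/def2-SVP throughout. +0.6 kcal/mol: by so much this step's barrier moves from B3LYP/def2-SVP, 50.4 kcal/mol, to B3LYP-D3(BJ)/def2-SVP, 51.0 kcal/mol. Of its class 145 steps are computed alike: for them that move has a median of +0.8 kcal/mol, and eight of ten lie between +0.2 kcal/mol and +1.2 kcal/mol: this step lies inside that span. An estimate for a next step of the class computed alike: its barrier at B3LYP/def2-SVP and the class's median on top, 0.6 kcal/mol either way, for the barrier at B3LYP-D3(BJ)/def2-SVP; eight of ten or more of the counted steps bear that out. Taken as it is, this step's barrier at B3LYP/def2-SVP misses the one at B3LYP-D3(BJ)/def2-SVP by 0.6 kcal/mol; adding the median gives 51.2 kcal/mol and leaves 0.2 kcal/mol: within the allowance. The 145 steps counted include this step.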